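In `CC(=O)/[CH:2]=[N+:8](/C)[O-:7].C1CC1[C:1]#[CH:5]>>CC(=O)[C@@H:2]1[N:8](C)[O:7][C:1](C2CC2)=[CH:5]1` two bonds have to be made, C2-C5 and O7-C1. And what has to be broken? As drawn, no bond is lost outright: the double bond C2-N8 drops to a single bond, and the triple bond C5-C1 drops to a double bond. Now look at what each atom carries. C2 has the acetyl group and its hydrogen, N8 has a methyl group and the positive formal charge, and O7 has the negative formal charge. On the other partner, C1 bears the cyclopropyl group and C5 bears a hydrogen. The step drawn here, read from left to right, is a 1,3-dipolar cycloaddition of a nitrone to an alkyne. At the saddle point the reacting atoms form a ring of five atoms, and the acetyl carbonyl group there is s-trans to the reacting double bond C2-N8.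

Where was that saddle point found? It was optimised at B3LYP-D3(BJ)/def2-SVP, along with the minima on both sides, in gas phase. Every other level you meet here is a single point on those geometries. So you have open questions. Which way does each change of level shift the barrier, and by how much? How high is the barrier at each level?

Unless something else is named, an energy here is an electronic energy at B3LYP-D3(BJ)/def2-SVP in the gas phase and a barrier is counted from the separated molecules. Start with the level that keeps the basis set. Going from B3LYP-D3(BJ)/def2-SVP to PBE0-D3(BJ)/def2-SVP//B3LYP-D3(BJ)/def2-SVP, in electronic energy in the gas phase, lowers the barrier, counted from the separated molecules, by 1.5 kcal/mol. Then take the level with another basis set. Going from B3LYP-D3(BJ)/def2-SVP to ωB97X-D/def2-TZVP//B3LYP-D3(BJ)/def2-SVP, in electronic energy in the gas phase, raises the barrier, counted from the separated molecules, by 6.2 kcal/mol.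

And the barriers themselves? The geometry's own level gives a barrier of 8.3 kcal/mol at B3LYP-D3(BJ)/def2-SVP in the gas phase, in electronic energy, above the separated molecules. Keep the same order of levels, and next you have a barrier of 6.8 kcal/mol at PBE0-D3(BJ)/def2-SVP//B3LYP-D3(BJ)/def2-SVP in the gas phase, in electronic energy, above the separated molecules. Then comes a barrier of 14.5 kcal/mol at ωB97X-D/def2-TZVP//B3LYP-D3(BJ)/def2-SVP in the gas phase, in electronic energy, above the separated molecules. One level remains, and for it the calculation has a barrier of 9.3 kcal/mol at M06-2X/6-31G(d)//B3LYP-D3(BJ)/def2-SVP in the gas phase, in electronic energy, above the separated molecules.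

Now turn to the two ends of the path. What separates the starting molecules from the product, level by level? The geometry's own level comes out at a reaction energy of -47.7 kcal/mol at B3LYP-D3(BJ)/def2-SVP in the gas phase, in electronic energy, between the separate, relaxed molecules of the two sides. The next single point brings a reaction energy of -55.4 kcal/mol at PBE0-D3(BJ)/def2-SVP//B3LYP-D3(BJ)/def2-SVP in the gas phase, in electronic energy, between the separate, relaxed molecules of the two sides. After it stands a reaction energy of -48.4 kcal/mol at ωB97X-D/def2-TZVP//B3LYP-D3(BJ)/def2-SVP in the gas phase, in electronic energy, between the separate, relaxed molecules of the two sides. The remaining level closes the list with a reaction energy of -54.9 kcal/mol at M06-2X/6-31G(d)//B3LYP-D3(BJ)/def2-SVP in the gas phase, in electronic energy, between the separate, relaxed molecules of the two sides.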